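`FC(F)(F)[C:2]#[CH:4].Cl[B:6](Cl)[Cl:1]>>FC(F)(F)/[C:2](=[CH:4]/[B:6](Cl)Cl)[Cl:1]`

`Br[C:2]#[CH:4].Cl[B:6](Cl)[Cl:1]>>Cl[B:6](Cl)/[CH:4]=[C:2](/Br)[Cl:1]`

The two reactions drawn here belong to one class: read from left to right, each is a haloboration of an alkyne, boron and the halogen adding to one side over four centres.

One group separates the two structures: C2 bears a trifluoromethyl group in the trifluoromethyl member and a bromine atom in the bromo member. The alkyne of the trifluoromethyl member is trifluoropropyne, and that of the bromo member is bromoacetylene. Each is a terminal alkyne, with hydrogen on C4 and a triple bond between C4 and C2. The partner in both reactions is boron trichloride, in which B6 bears three chlorine atoms, Cl1 among them. In both reactions, C4-B6 forms, C2-Cl1 forms and B6-Cl1 breaks. The C4-C2 bond is drawn triple in the alkyne and double in the product. The varied group therefore sits directly on a reacting atom: C2 takes up Cl1, and the group remains bonded to C2. No bond to the group forms or breaks. Each product is an alkenyl dichloroborane. C4 bears hydrogen and B6, which keeps two chlorine atoms, while C2 bears Cl1 and the varied group. Across the double bond, Cl1 and B6 stand on one side, and the varied group stands opposite B6.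

Gaps of 1.0 kcal/mol or less are left uncalled; for either member a barrier is the height above the separated molecules; the numbers compared are electronic energies at B3LYP-D3(BJ)/def2-SVP; the geometries come from the gas phase for both media.

For the trifluoromethyl member the barrier in the gas phase is 19.8 kcal/mol, for the bromo member it is 13.3 kcal/mol: the bromo member has the lower barrier, by 6.5 kcal/mol.

In a conductor-like polarizable continuum model of toluene, the trifluoromethyl member has a barrier of 18.8 kcal/mol and the bromo member one of 10.4 kcal/mol: the bromo member has the lower barrier, by 8.4 kcal/mol.

With the change of medium the trifluoromethyl member's barrier moves by -1.0 kcal/mol and the bromo member's by -2.9 kcal/mol; the gap, the bromo member's barrier less the trifluoromethyl member's, goes from -6.5 kcal/mol to -8.4 kcal/mol: a move of 1.9 kcal/mol.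

Taking the counted pairs of the class together, 50 pairs of 59 reactions, a barrier's move has a median size of 1.9 kcal/mol, a gap's move one of 0.2 kcal/mol, and eight of ten gaps move by no more than 1.0 kcal/mol; taken over the 34 pairs whose gap is called in the gas phase: the same order in the conductor-like model of toluene in 32, the other order in none, too close to call in 2; this pair is among those counted.

For a further pair of this class, take the gap in the gas phase as the estimate of the gap in the conductor-like model of toluene, usually to within 1.0 kcal/mol; against a gap's 0.2 kcal/mol, a barrier's own median move is 1.9 kcal/mol: twice as much or more; the 1.0 kcal/mol comes from the spread of the gaps' moves and says nothing of the error of the continuum model.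

Worked on this pair: a move of 1.9 kcal/mol, beyond the allowance of 1.0 kcal/mol; the order of the two holds, with the bromo member the lower in the gas phase as in the conductor-like model of toluene.

How often such an estimate holds was counted on some computed cases of the class; for further cases it may hold less often.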